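Question: for `C=[CH:9][C:5](N)=O.N[CH:3]=[O:1]>>C=[CH:9][CH:3](N)[O:1][C:5](N)=O`, how high is the barrier, how long are C9-C3 and C5-C9 at the saddle point, and where between the two sides does that saddle point lie?

The forecaster thought at once of an insertion that would be very hard to bring about. It reasoned that four reacting atoms would have to close a small ring. It reasoned further that a single bond between two unsaturated carbons would have to be cleaved with no catalyst and no proton relay to help. Exchanges of this kind between neutral closed-shell molecules were expected to carry very high barriers. The forecaster thought the neighbouring groups would soften this only slightly. The vinyl carbon could, in the forecaster's view, use its pi system to bridge between its old and its new carbon partner. The forecaster pictured the carbamoyl fragment taking on acylium-like character, supported by its amino group. Against that, the forecaster argued that the amino group of the second reactant would make its carbonyl carbon a poor electrophile. The forecaster also expected the amide delocalisation and the conjugation of the first reactant to be given up at the saddle point. On the balance of bonds traded, the forecaster judged that the two sides would lie close in energy, and it concluded that the transition state should therefore be central. The breaking bond was expected to be strongly stretched beyond a normal single bond. The forming carbon-carbon contact was expected to be slightly shorter than that, with the vinyl carbon pictured as a bridging group.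

Now the structures themselves. In the reactant `C=[CH:9][C:5](N)=O` the vinyl carbon C9 is bonded to the amide carbon C5. The reactant `N[CH:3]=[O:1]` holds the carbonyl pair C3 and O1. In the product `C=[CH:9][CH:3](N)[O:1][C:5](N)=O` C9 sits on C3, and O1 links C3 to C5. Between these pictures C9-C3 forms, C5-O1 forms, C5-C9 breaks, and C3-O1 drops to a single bond. The reacting atoms form a ring of four atoms at the transition state.

The RGD1 data set gives the saddle point and the energies: electronic energies at B3LYP-D3/TZVP in the gas phase, each side as the set optimised it, each molecule on its own. Ours, on the set's geometries, are the bond orders (Wiberg, IAO basis) and the IAO charges, at B3LYP-D3(BJ)/def2-SVP. The set assigned the saddle point to this reaction with a trained classifier, and it reports no path followed from it at a DFT level.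

The optimised saddle point has C9-C3 measuring 2.01 Å at the transition state. For this forming bond, the forecast of 1.90 Å for C9-C3 is 0.11 Å shorter than the calculated value and counts as a hit. The bond that breaks comes next, with C5-C9 measuring 1.87 Å. The forecast of 2.00 Å for C5-C9 is 0.13 Å longer than the calculated value and counts as a hit. Even so, the guess that the forming C9-C3 contact would be shorter than the breaking C5-C9 bond does not hold: C9-C3 comes out longer. The third contact of the ring appears as C5-O1 measuring 1.61 Å.

The bond orders show how far each change has come: C9-C3 stands at 39% of its change in bond order, and C5-O1 stands at 57% of its change in bond order. Beside these, C5-C9 stands at 51% of its change in bond order. Over the set, the three forming and breaking bonds have made 49% of their change in bond order on average. As to the place of the saddle point between the two sides, the blind forecast that the transition state would be central holds: the saddle point is central.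

Last come the energies. The two sides differ by a reaction energy of 0.5 kcal/mol. For the way back the calculation has a reverse barrier above the product that comes to 77.5 kcal/mol. In the forward direction the data set yields a 78.0 kcal/mol barrier above the separate reactants. On that height, the blind forecast of 85.0 kcal/mol for the barrier lies 7.0 kcal/mol over the calculated value.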